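Which groups sit at the reacting atoms? The step as drawn is `C/[N+:2]([CH2-:1])=[CH:3]/C#N.C[C:6]#[CH:4]>>C[N:2]1[CH2:1][C:6](C)=[CH:4][C@@H:3]1C#N`. The step drawn here, read from left to right, is a 1,3-dipolar cycloaddition of an azomethine ylide to an alkyne.

What does each molecule bring? The ylide `[CH2-:1]/[N+:2](C)=[CH:3]\C#N` has its nitrogen, N2, bonded to three carbons: a methyl group, the methylene end C1, and C3, which bears a hydrogen and the cyano group. N2 carries a positive formal charge and C1 a negative one. Propyne `[CH:4]#[C:6]C` has C4 as its terminal carbon, with one hydrogen, and C6 as its inner alkyne carbon, with the methyl group.

Which bonds change? C3-C4 forms and C1-C6 forms, in the same step. C4-C6 is a triple bond in propyne and a double bond in the product, and N2-C3 is a double bond in the ylide and a single bond in the product.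

What does the product hold? The molecule `C[C:6]1=[CH:4][C@H:3](C#N)[N:2](C)[CH2:1]1` has a five-membered ring and no formal charges, and C3 is a stereocentre as drawn.

Every structure stays as optimised in the gas phase; a solvent model changes the energy alone; barriers are told in electronic energy, at B3LYP-D3(BJ)/def2-SVP; barriers are heights above the separated molecules. For this step the calculation gives a barrier of 3.4 kcal/mol in the gas phase and of 6.3 kcal/mol in a conductor-like polarizable continuum model of acetonitrile: a change of +2.9 kcal/mol. Across the 142 steps counted in this class, the shifts centre on a median of +2.6 kcal/mol, with eight of ten inside +1.8 kcal/mol to +3.2 kcal/mol; this step, itself counted, lies within that span. For a further step that belongs to this class, the barrier in the conductor-like model of acetonitrile is estimated as the one in the gas phase plus 2.6 kcal/mol; the margin on that is 0.8 kcal/mol, the farthest that the span runs from its median; no error of a continuum model is in that margin, only the spread of the shift. Carried out on this step, the rule gives 3.4 kcal/mol plus 2.6 kcal/mol, that is 6.0 kcal/mol, beside 6.3 kcal/mol computed in the conductor-like model of acetonitrile, and that leaves 0.3 kcal/mol, inside the margin; the barrier in the gas phase, left as it is, lies 2.9 kcal/mol from the value computed in the conductor-like model of acetonitrile.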